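Read the drawing before anything else: `C[SiH2:9][CH2:5][C@H:4](C#N)[F:6]>>C[SiH2:9][F:6].N#C[CH:4]=[CH2:5]`. C4 carries the fluorine F6, a cyano group and one hydrogen. Its neighbour C5 is a methylene group that links it to Si9, and Si9 bears a methyl group and two hydrogens. What has to change? Si9-F6 forms, Si9-C5 and C4-F6 break, and C5-C4 rises to a double bond. As drawn, from left to right, this step is a four-centre beta-elimination of a 2-substituted ethylsilane.

From the structures alone, what should the energy do? The forecaster reasoned that the new silicon-fluorine bond should more than pay for the lost silicon-carbon bond. It argued, mistakenly, that the new pi bond conjugated with the cyano group should roughly offset the lost carbon-fluorine bond, which is in fact much stronger than such a pi bond. The forecaster thought the cyano group should ease the transition state by spreading the negative charge building on C4. It expected a cost from the cyclic transition state and from breaking a strong carbon-fluorine bond with no help for the separating charge. The forecaster concluded that the step should face a barrier and still release energy.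

How high is the saddle point, then? Before any figure, the terms have to be clear: unless something else is named, barriers are counted from the reactant at its lowest located minimum and given in electronic energy, in the gas phase, at ωB97M-V/def2-TZVP//B3LYP-D3(BJ)/def2-SVP. The calculation arrives at a barrier that comes to 37.6 kcal/mol in electronic energy above the reactant at its lowest located minimum at ωB97M-V/def2-TZVP//B3LYP-D3(BJ)/def2-SVP in the gas phase. The blind forecast of 38.0 kcal/mol for the barrier in electronic energy above the reactant at its lowest located minimum at ωB97M-V/def2-TZVP//B3LYP-D3(BJ)/def2-SVP in the gas phase was 0.4 kcal/mol too high, which counts as a hit.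

But a bare electronic energy leaves out the vibrations, so what do they do to that figure? First comes a barrier that comes to 36.2 kcal/mol in electronic energy with zero-point energy above the reactant at its lowest located minimum at ωB97M-V/def2-TZVP//B3LYP-D3(BJ)/def2-SVP in the gas phase. Next stands a barrier that comes to 36.0 kcal/mol in enthalpy above the reactant at its lowest located minimum at ωB97M-V/def2-TZVP//B3LYP-D3(BJ)/def2-SVP in the gas phase. The free energy of activation is the gap in free energy between the saddle point and the reactant, the quantity on which a rate constant depends. Here the calculation has a barrier that comes to 36.7 kcal/mol in free energy (harmonic, 1 atm) above the reactant at its lowest located minimum at ωB97M-V/def2-TZVP//B3LYP-D3(BJ)/def2-SVP in the gas phase. Does the treatment of the low modes matter? The answer is a barrier that comes to 36.6 kcal/mol in free energy (low modes after Grimme, 1 atm) above the reactant at its lowest located minimum at ωB97M-V/def2-TZVP//B3LYP-D3(BJ)/def2-SVP in the gas phase. And the standard state? The two entries are a barrier that comes to 36.7 kcal/mol in free energy (harmonic, 1 M) above the reactant at its lowest located minimum at ωB97M-V/def2-TZVP//B3LYP-D3(BJ)/def2-SVP in the gas phase, beside a barrier that comes to 36.6 kcal/mol in free energy (low modes after Grimme, 1 M) above the reactant at its lowest located minimum at ωB97M-V/def2-TZVP//B3LYP-D3(BJ)/def2-SVP in the gas phase.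

Is the figure tied to one functional? With the saddle point and the minima on both sides kept as optimised at B3LYP-D3(BJ)/def2-SVP, the barrier in electronic energy above the reactant at its lowest located minimum in the gas phase comes to 37.8 kcal/mol at B3LYP-D3(BJ)/def2-SVP, 42.8 kcal/mol at M06-2X/6-311+G(d,p), 40.8 kcal/mol at M06-2X/def2-TZVP, 40.2 kcal/mol at ωB97X-D/def2-TZVP and 37.6 kcal/mol at ωB97M-V/def2-TZVP. Taken one at a time, going from B3LYP-D3(BJ)/def2-SVP to M06-2X/6-311+G(d,p)//B3LYP-D3(BJ)/def2-SVP, in electronic energy in the gas phase, raises the barrier, counted from the reactant at its lowest located minimum, by 5.0 kcal/mol. In the same way, going from B3LYP-D3(BJ)/def2-SVP to M06-2X/def2-TZVP//B3LYP-D3(BJ)/def2-SVP, in electronic energy in the gas phase, raises the barrier, counted from the reactant at its lowest located minimum, by 3.0 kcal/mol. Likewise, going from B3LYP-D3(BJ)/def2-SVP to ωB97X-D/def2-TZVP//B3LYP-D3(BJ)/def2-SVP, in electronic energy in the gas phase, raises the barrier, counted from the reactant at its lowest located minimum, by 2.4 kcal/mol.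

Where does the step lead? The path closes with a reaction energy of -25.6 kcal/mol in electronic energy between the minima at the two ends of the path at ωB97M-V/def2-TZVP//B3LYP-D3(BJ)/def2-SVP in the gas phase. The calculation also has a reaction energy of -20.5 kcal/mol in electronic energy between the separate, relaxed molecules of the two sides at ωB97M-V/def2-TZVP//B3LYP-D3(BJ)/def2-SVP in the gas phase. The blind forecast of -20.0 kcal/mol for the reaction energy in electronic energy between the separate, relaxed molecules of the two sides at ωB97M-V/def2-TZVP//B3LYP-D3(BJ)/def2-SVP in the gas phase was 0.5 kcal/mol too high, which counts as a hit.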